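Two bonds have to be made in `N#CC[N:5]=[N+:3]=[N-:4].Fc1cc(F)cc([C:2]#[CH:1])c1>>N#CC[n:5]1[n:3][n:4][c:2](-c2cc(F)cc(F)c2)[cH:1]1`: N5-C1 and N4-C2. None is drawn as breaking. The step drawn here, read from left to right, is a 1,3-dipolar cycloaddition of an azide to an alkyne. Let us walk round the drawing. N5 carries the cyanomethyl group, C2 carries the difluorophenyl ring, and C1 carries a hydrogen. N5 ties to the hydrogen-bearing end of the triple bond, and N4, the terminal nitrogen, ties to the carbon with the ring. On the right, N5, N3, N4, C2 and C1 form a five-membered ring. C1-C2, a triple bond on the left, and N3-N4, a double bond on the left, both stand in that ring.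

Between the two sides lies a saddle point. It and the minima on both sides were optimised at B3LYP-D3(BJ)/def2-SVP, and every other level here is a single point on those structures. Two questions go on the board. How high is the saddle point above the separated molecules? And how far does that number differ when we change the level and leave the structures alone?

We take the second question now, and we fix our convention before any energy appears: energies are given in electronic energy at B3LYP-D3(BJ)/def2-SVP in the gas phase and a barrier is counted from the separated molecules, unless something else is named. Our opening stop is B3LYP/6-31G(d). With B3LYP-D3(BJ)/def2-SVP as the reference, B3LYP/6-31G(d)//B3LYP-D3(BJ)/def2-SVP gives a barrier, counted from the separated molecules, that is 4.6 kcal/mol higher, in electronic energy in the gas phase. Our next stop keeps the basis set of the geometries and changes the functional, to PBE0-D3(BJ)/def2-SVP. From B3LYP-D3(BJ)/def2-SVP to PBE0-D3(BJ)/def2-SVP//B3LYP-D3(BJ)/def2-SVP the barrier, counted from the separated molecules, moves by 0.0 kcal/mol: the two values count as about the same; both barriers are in electronic energy in the gas phase.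

Now the heights themselves, beginning at the level of the geometries. The calculation puts the step at a barrier of 14.3 kcal/mol at B3LYP-D3(BJ)/def2-SVP in the gas phase, in electronic energy, above the separated molecules. Our opening stop carries a barrier of 18.9 kcal/mol at B3LYP/6-31G(d)//B3LYP-D3(BJ)/def2-SVP in the gas phase, in electronic energy, above the separated molecules. Next on the board comes a barrier of 13.3 kcal/mol at B3LYP-D3(BJ)/6-31G(d)//B3LYP-D3(BJ)/def2-SVP in the gas phase, in electronic energy, above the separated molecules. The remaining entry is a barrier of 14.3 kcal/mol at PBE0-D3(BJ)/def2-SVP//B3LYP-D3(BJ)/def2-SVP in the gas phase, in electronic energy, above the separated molecules.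

What about the two ends of the path? We walk the same levels in the same order, beginning again with the level of the geometries. The step has a reaction energy of -75.2 kcal/mol at B3LYP-D3(BJ)/def2-SVP in the gas phase, in electronic energy, between the separate, relaxed molecules of the two sides. Our opening stop carries a reaction energy of -70.3 kcal/mol at B3LYP/6-31G(d)//B3LYP-D3(BJ)/def2-SVP in the gas phase, in electronic energy, between the separate, relaxed molecules of the two sides. Next comes a reaction energy of -76.0 kcal/mol at B3LYP-D3(BJ)/6-31G(d)//B3LYP-D3(BJ)/def2-SVP in the gas phase, in electronic energy, between the separate, relaxed molecules of the two sides. The remaining entry is a reaction energy of -84.8 kcal/mol at PBE0-D3(BJ)/def2-SVP//B3LYP-D3(BJ)/def2-SVP in the gas phase, in electronic energy, between the separate, relaxed molecules of the two sides.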